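Read as drawn, `C[N-:3][N+:1]#[C:9]C(F)(F)F.CC(C)C[C:4]#[CH:8]>>CC(C)C[c:4]1[n:3](C)[n:1][c:9](C(F)(F)F)[cH:8]1` puts a methyl group and the formal negative charge on N3, the formal positive charge on N1 and a trifluoromethyl group on C9. On the alkyne, C4 bears the isobutyl group and C8 bears a hydrogen. Two bonds form, C9-C8 and N3-C4, and the product `CC(C)C[c:4]1[cH:8][c:9](C(F)(F)F)[n:1][n:3]1C` holds a five-membered ring. The C9-N1 and C8-C4 triple bonds of the reactants both stand as ring bonds in that product.

The step drawn here, read from left to right, is a 1,3-dipolar cycloaddition of a nitrile imine to an alkyne.

From the structures one would expect a reactive dipole, with the trifluoromethyl group lowering its acceptor orbital toward the donor orbital of the alkyl alkyne. The forecaster reasoned that alkynes would be a little less reactive than the corresponding alkenes. It assumed that the linear dipole would need some distortion on the way to the saddle point. For the overall energy change, the forecaster reasoned that a charge-separated dipole and a triple bond should end as a ring with two strong new sigma bonds.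

Any height for the saddle point needs a convention: unless something else is named, barriers are counted from the separated molecules and given in electronic energy, in the gas phase, at ωB97M-V/def2-TZVP//B3LYP-D3(BJ)/def2-SVP. On that footing the calculation gives a barrier of 8.0 kcal/mol at ωB97M-V/def2-TZVP//B3LYP-D3(BJ)/def2-SVP in the gas phase, in electronic energy, above the separated molecules. As for the height of the saddle point, the blind forecast of 11.0 kcal/mol for the barrier in electronic energy above the separated molecules at ωB97M-V/def2-TZVP//B3LYP-D3(BJ)/def2-SVP in the gas phase was 3.0 kcal/mol too high.

The count can also start at the minimum in which the two partners lie as a complex. From there the same saddle point stands at a barrier of 13.1 kcal/mol at ωB97M-V/def2-TZVP//B3LYP-D3(BJ)/def2-SVP in the gas phase, in electronic energy, above the complex of the two partners.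

A second question is what the choice of method does to the same structures. Across the levels compared, one set of structures, the saddle point and the minima on both sides as optimised at B3LYP-D3(BJ)/def2-SVP, gives a barrier in electronic energy above the separated molecules in the gas phase of 3.5 kcal/mol at B3LYP-D3(BJ)/def2-SVP, 2.3 kcal/mol at B3LYP-D3(BJ)/6-31G(d), 9.9 kcal/mol at M06-2X/def2-TZVP, 6.0 kcal/mol at PBE0-D3(BJ)/def2-TZVP and 8.0 kcal/mol at ωB97M-V/def2-TZVP. Each of these can also be read as a shift from the level of the geometry itself. Going from B3LYP-D3(BJ)/def2-SVP to B3LYP-D3(BJ)/6-31G(d)//B3LYP-D3(BJ)/def2-SVP, in electronic energy in the gas phase, lowers the barrier, counted from the separated molecules, by 1.2 kcal/mol. In the same comparison, going from B3LYP-D3(BJ)/def2-SVP to M06-2X/def2-TZVP//B3LYP-D3(BJ)/def2-SVP, in electronic energy in the gas phase, raises the barrier, counted from the separated molecules, by 6.4 kcal/mol. The last of these shifts is this: going from B3LYP-D3(BJ)/def2-SVP to PBE0-D3(BJ)/def2-TZVP//B3LYP-D3(BJ)/def2-SVP, in electronic energy in the gas phase, raises the barrier, counted from the separated molecules, by 2.5 kcal/mol.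

Continuum media come last, all three at the level of the geometry. At B3LYP-D3(BJ)/def2-SVP, in electronic energy, a conductor-like polarizable continuum model of acetonitrile in place of the gas phase raises the barrier, counted from the separated molecules, by 2.3 kcal/mol. With the second model of that solvent, at B3LYP-D3(BJ)/def2-SVP, in electronic energy, the SMD (solvation model based on density) continuum model of acetonitrile in place of the gas phase raises the barrier, counted from the separated molecules, by 2.0 kcal/mol. For the other solvent, at B3LYP-D3(BJ)/def2-SVP, in electronic energy, a conductor-like polarizable continuum model of toluene in place of the gas phase raises the barrier, counted from the separated molecules, by 1.3 kcal/mol.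

What remains is where the step leads. The path closes with a reaction energy of -106.1 kcal/mol at B3LYP-D3(BJ)/def2-SVP in the gas phase, in electronic energy, between the minima at the two ends of the path. The calculation also finds a reaction energy of -110.8 kcal/mol at ωB97M-V/def2-TZVP//B3LYP-D3(BJ)/def2-SVP in the gas phase, in electronic energy, between the minima at the two ends of the path. The step delivers a reaction energy of -118.6 kcal/mol at ωB97M-V/def2-TZVP//B3LYP-D3(BJ)/def2-SVP in the gas phase, in electronic energy, between the separate, relaxed molecules of the two sides. The blind forecast of -82.0 kcal/mol for the reaction energy in electronic energy between the separate, relaxed molecules of the two sides at ωB97M-V/def2-TZVP//B3LYP-D3(BJ)/def2-SVP in the gas phase was 36.6 kcal/mol too high.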